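How far does the barrier of `CC(C)C[CH2:6][CH2:8][Se@@:1](C)=[O:5]>>CC(C)C[CH:6]=[CH2:8].C[Se:1][OH:5]` move between two kinds of calculation, and what do I allow for on a next step of its class?

Start with the bonds that have to be made and broken: H6-O5 has to form, H6-C6 and C8-Se1 have to break, and C6-C8 rises to a double bond. As drawn, from left to right, this step is a selenoxide syn elimination.

Take the reactant, `CC(C)C[CH2:6][CH2:8][Se@@:1](C)=[O:5]`, atom by atom. It is a neutral selenoxide, with no formal charge drawn on any atom. Se1 carries three groups as drawn: a methyl group, O5 on a double bond, and an open chain through C8. The drawing also fixes the configuration at Se1. The chain runs from C8, a methylene carbon, to C6, which carries H6, one further hydrogen and an isobutyl group. That isobutyl group ends in a carbon bearing two methyl groups. H6 stands on C6, one carbon along the chain from the carbon that bears selenium, and it ends on O5, the oxygen of that same selenium. The isobutyl group and the methyl group on Se1 take no part in the bond changes as drawn.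

One molecule gives two. The six carbons of the alkyl group on selenium stay together in one product, `[CH2:8]=[CH:6]CC(C)C`, a terminal alkene with its new double bond between C6 and C8: C6 now bears the isobutyl group and one hydrogen, C8 two hydrogens. The other product, `C[Se:1][OH:5]`, is a selenenic acid. Se1 holds two carbons in the reactant, the methyl carbon and C8, and in this product only the methyl carbon. It keeps its oxygen, now drawn on a single bond, and O5 bears the former H6.

Electronic energies in the gas phase, barriers from the reactant at its lowest located minimum; both levels on geometries from B3LYP-D3(BJ)/def2-SVP. 18.3 kcal/mol at B3LYP/def2-SVP, 18.7 kcal/mol at B3LYP-D3(BJ)/def2-SVP: this step's barrier moves by +0.4 kcal/mol between the two. That move has a median of +0.6 kcal/mol in its class (35 steps computed alike) and runs from -0.1 kcal/mol to +0.9 kcal/mol in eight of ten: this step lies inside that span. The barrier at B3LYP/def2-SVP with the class's median added came within 0.7 kcal/mol of the barrier at B3LYP-D3(BJ)/def2-SVP in eight of ten or more of these steps: allow for as much on a next step of the class. For this step the sum is 18.9 kcal/mol and the barrier at B3LYP-D3(BJ)/def2-SVP 18.7 kcal/mol: 0.2 kcal/mol apart, within the allowance; without the median added the miss is 0.4 kcal/mol; this step is itself among the 35 steps counted. With the geometries unchanged, a better level, ωB97M-V/def2-TZVP, gives this step a barrier of 26.4 kcal/mol.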